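The bonds to make in `C/[N:5]=[N+:7](\C)[N-:8]c1ccccc1.C[C:2]#[CH:6]>>C[N:5]1[N:7](C)[N:8](c2ccccc2)[CH:6]=[C:2]1C` are N5-C2 and N8-C6. N5-N7 drops to a single bond. C2-C6 is drawn as a triple bond on the left and as a double bond on the right. Nothing comes off: every atom of both molecules ends up in `C[C:2]1=[CH:6][N:8](c2ccccc2)[N:7](C)[N:5]1C`, where N5, N7, N8, C6 and C2 make a five-membered ring. The phenyl ring stays on N8, and the methyl groups stay on N5, N7 and C2.

As drawn, from left to right, this step is a 1,3-dipolar cycloaddition of an azimine to an alkyne.

When someone tells me the barrier of this step, what exactly am I being told? Which kind of energy is it? Where does the count start?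

Unless something else is named, an energy here is an electronic energy at ωB97M-V/def2-TZVP on geometries from B3LYP-D3(BJ)/def2-SVP in the gas phase, and a barrier is counted from the separated molecules. On that footing the calculation gives a barrier of 15.6 kcal/mol in electronic energy above the separated molecules at ωB97M-V/def2-TZVP//B3LYP-D3(BJ)/def2-SVP in the gas phase. That is the bare electronic energy, and a chemist can go on from it one term at a time.

Zero-point energy is the vibrational energy that a molecule keeps even at absolute zero. With that term included, the step has a barrier of 16.9 kcal/mol in electronic energy with zero-point energy above the separated molecules at ωB97M-V/def2-TZVP//B3LYP-D3(BJ)/def2-SVP in the gas phase. Enthalpy is the next kind, and here the step has a barrier of 16.2 kcal/mol in enthalpy above the separated molecules at ωB97M-V/def2-TZVP//B3LYP-D3(BJ)/def2-SVP in the gas phase. Free energy comes after that, and the calculation reports a barrier of 28.6 kcal/mol in free energy (harmonic, 1 atm) above the separated molecules at ωB97M-V/def2-TZVP//B3LYP-D3(BJ)/def2-SVP in the gas phase. Handling the low modes by another recipe gives a barrier of 28.9 kcal/mol in free energy (low modes after Grimme, 1 atm) above the separated molecules at ωB97M-V/def2-TZVP//B3LYP-D3(BJ)/def2-SVP in the gas phase. The standard state is the remaining setting: with harmonic modes the step shows a barrier of 26.7 kcal/mol in free energy (harmonic, 1 M) above the separated molecules at ωB97M-V/def2-TZVP//B3LYP-D3(BJ)/def2-SVP in the gas phase, and with the low-mode recipe it shows a barrier of 27.0 kcal/mol in free energy (low modes after Grimme, 1 M) above the separated molecules at ωB97M-V/def2-TZVP//B3LYP-D3(BJ)/def2-SVP in the gas phase.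

Every one of these counts from the separated molecules. Two partners can also meet before they react. Taken from there, the step has a barrier of 22.7 kcal/mol in electronic energy above the complex of the two partners at ωB97M-V/def2-TZVP//B3LYP-D3(BJ)/def2-SVP in the gas phase. The free-energy count from the same complex comes to a barrier of 24.6 kcal/mol in free energy (low modes after Grimme, 1 M) above the complex of the two partners at ωB97M-V/def2-TZVP//B3LYP-D3(BJ)/def2-SVP in the gas phase.

Two zeros stand under one saddle point. How far apart do they lie? Counted from the complex of the two partners the barrier in electronic energy at B3LYP-D3(BJ)/def2-SVP in the gas phase is 9.0 kcal/mol higher than counted from the separated molecules. One caution: in a basis of this size each partner borrows the other's basis functions once the two are close, which lowers the complex and the transition state by a few kcal/mol against the separated molecules (basis-set superposition).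

Where does the step lead? The path shows a reaction energy in electronic energy between the minima at the two ends of the path at B3LYP-D3(BJ)/def2-SVP in the gas phase that comes to -50.1 kcal/mol. The step ends with a reaction energy in electronic energy between the minima at the two ends of the path at ωB97M-V/def2-TZVP//B3LYP-D3(BJ)/def2-SVP in the gas phase that comes to -51.5 kcal/mol.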